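Look at what sits on the reacting atoms in this reaction: `CCC[C@H:5]([CH3:6])[S@:9](C)=[O:7]>>CCC[CH:5]=[CH2:6].C[S:9][OH:7]`. As drawn, from left to right, this step is a sulfoxide syn elimination. What do you have on the left? One molecule, a methyl sulfoxide built on a pentane chain. C5 carries the sulfur S9 and a propyl chain, and beside it stands C6, a methyl carbon that holds H6, the hydrogen to watch. O7 is the sulfoxide oxygen on S9. You will also see that C5 and S9 are both drawn with a defined configuration. And on the right? Two molecules: `[CH2:6]=[CH:5]CCC`, which is a terminal alkene, with C5 and C6 as its alkene carbons, and `C[S:9][OH:7]`, which is methanesulfenic acid, where S9 holds O7 and O7 holds the former H6. Neither C5 nor S9 is drawn with a configuration on that side. Which bonds are gone? C5-S9 breaks, and H6-C6 breaks. What is new? H6-O7 forms, C5-C6 rises to a double bond, and S9-O7 drops to a single bond. Everything here is at B3LYP-D3(BJ)/def2-SVP in the gas phase, the geometries and harmonic frequencies too; a reaction energy here is the product side's energy less the reactant side's, taken between the separate, relaxed molecules of the two sides; throughout this class one molecule becomes two; free energies are for ideal gases at 298.15 K, each species at 1 atm. The correction of this step is -14.8 kcal/mol: its reaction energy is 13.7 kcal/mol in electronic energy and -1.1 kcal/mol in free energy. One molecule ends as two, so vibration has turned into free motion: the entropy term alone comes to -12.9 kcal/mol; zero-point energy and thermal enthalpy make up the other -1.9 kcal/mol of the correction. Whatever the class, over 8,144 computed steps in which one molecule becomes two, the largest with 24 non-hydrogen atoms, the corrections have their median at -15.1 kcal/mol; -17.1 kcal/mol to -13.3 kcal/mol holds four in five; so a step of no known class is estimated by its electronic reaction energy less 15.1 kcal/mol, with 2.0 kcal/mol as the margin. That margin comes from the steps counted, most of which lose a small molecule, and does not hold for every class: many steps that split a molecule take off about 18 kcal/mol. In this class by itself 93 steps are counted: a median correction of -15.5 kcal/mol, with four in five from -17.1 kcal/mol to -14.4 kcal/mol; the step told here stands inside that range. On a further step of the class the estimate of the reaction energy in free energy is its electronic reaction energy less 15.5 kcal/mol, give or take 1.6 kcal/mol, that range's farthest reach from its median; neither margin says how accurate a reaction energy is at this level: each measures the spread of the correction. Here the rule by the count of molecules yields -1.4 kcal/mol and the calculation -1.1 kcal/mol: a gap of 0.3 kcal/mol, inside that rule's margin of 2.0 kcal/mol. The class's rule, worked likewise: 13.7 kcal/mol less 15.5 kcal/mol gives -1.8 kcal/mol, 0.7 kcal/mol from the computed -1.1 kcal/mol, inside the class's margin of 1.6 kcal/mol; the nearer estimate is the coarser one. The def2-SVP basis is too small for the bonds of oxidised sulfur. This step's electronic reaction energy is better taken from ωB97M-V/def2-TZVP, which on the same geometries gives +19.8 kcal/mol. In free energy that makes +5.0 kcal/mol, which is uphill, not downhill.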